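In `Clc1ccc([N:8]=[N+:9]=[N-:5])cc1.O=C(C(F)(F)F)[CH:3]=[CH2:6]>>O=C(C(F)(F)F)[C@H:3]1[N:5]=[N:9][N:8](c2ccc(Cl)cc2)[CH2:6]1` two new bonds have to be made, N8-C6 and N5-C3. N8 carries the chlorophenyl group and closes onto the methylene end C6. N5, the far end of the azide chain, closes onto C3, the carbon that bears the carbonyl group. C6-C3 drops to a single bond, and N8-N9 drops to a single bond as well. The atoms N8, N9, N5, C3 and C6 end up in one ring of five atoms in the product.

The step drawn here, read from left to right, is a 1,3-dipolar cycloaddition of an azide to an alkene.

At the saddle point the reacting atoms form a ring of five atoms, and the structure is s-cis: the oxygen of the carbonyl group on C3 lies on the same side of its bond to C3 as the double bond C6-C3. This saddle point and the minima on both sides were optimised at B3LYP-D3(BJ)/def2-SVP. Every other level here is a single point on those geometries.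

How high is the climb to this saddle point, and how much energy does the whole step release? The setting, unless another is named: electronic energy, B3LYP-D3(BJ)/def2-SVP, the gas phase, with a barrier measured from the separated molecules. The two molecules face a barrier that comes to 8.6 kcal/mol in electronic energy above the separated molecules at B3LYP-D3(BJ)/def2-SVP in the gas phase. The step as a whole comes with a reaction energy of -24.9 kcal/mol in electronic energy between the separate, relaxed molecules of the two sides at B3LYP-D3(BJ)/def2-SVP in the gas phase.

Now take the same functional with another basis set: what does B3LYP-D3(BJ)/def2-TZVP give? This single point yields a barrier that comes to 12.5 kcal/mol in electronic energy above the separated molecules at B3LYP-D3(BJ)/def2-TZVP//B3LYP-D3(BJ)/def2-SVP in the gas phase. For the whole step it yields a reaction energy of -17.6 kcal/mol in electronic energy between the separate, relaxed molecules of the two sides at B3LYP-D3(BJ)/def2-TZVP//B3LYP-D3(BJ)/def2-SVP in the gas phase. In electronic energy in the gas phase, the change from B3LYP-D3(BJ)/def2-SVP to B3LYP-D3(BJ)/def2-TZVP//B3LYP-D3(BJ)/def2-SVP raises the barrier, counted from the separated molecules, by 3.9 kcal/mol.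

What of a second functional on the original basis set, PBE0-D3(BJ)/def2-SVP? Here the climb is a barrier that comes to 8.0 kcal/mol in electronic energy above the separated molecules at PBE0-D3(BJ)/def2-SVP//B3LYP-D3(BJ)/def2-SVP in the gas phase. The two sides of the reaction stand apart by a reaction energy of -33.0 kcal/mol in electronic energy between the separate, relaxed molecules of the two sides at PBE0-D3(BJ)/def2-SVP//B3LYP-D3(BJ)/def2-SVP in the gas phase. In electronic energy in the gas phase, the change from B3LYP-D3(BJ)/def2-SVP to PBE0-D3(BJ)/def2-SVP//B3LYP-D3(BJ)/def2-SVP moves the barrier, counted from the separated molecules, by 0.6 kcal/mol: the two values count as about the same.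

M06-2X/6-31G(d) changes functional and basis set at once. What does it say of the step? Its single point has a barrier that comes to 11.8 kcal/mol in electronic energy above the separated molecules at M06-2X/6-31G(d)//B3LYP-D3(BJ)/def2-SVP in the gas phase, and beside it stands a reaction energy of -31.5 kcal/mol in electronic energy between the separate, relaxed molecules of the two sides at M06-2X/6-31G(d)//B3LYP-D3(BJ)/def2-SVP in the gas phase. In electronic energy in the gas phase, the change from B3LYP-D3(BJ)/def2-SVP to M06-2X/6-31G(d)//B3LYP-D3(BJ)/def2-SVP raises the barrier, counted from the separated molecules, by 3.2 kcal/mol.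

And with that functional on the basis set met above, M06-2X/def2-TZVP? The saddle point now lies at a barrier that comes to 16.4 kcal/mol in electronic energy above the separated molecules at M06-2X/def2-TZVP//B3LYP-D3(BJ)/def2-SVP in the gas phase. The whole step comes to a reaction energy of -23.9 kcal/mol in electronic energy between the separate, relaxed molecules of the two sides at M06-2X/def2-TZVP//B3LYP-D3(BJ)/def2-SVP in the gas phase. In electronic energy in the gas phase, the change from B3LYP-D3(BJ)/def2-SVP to M06-2X/def2-TZVP//B3LYP-D3(BJ)/def2-SVP raises the barrier, counted from the separated molecules, by 7.8 kcal/mol.

One level remains, ωB97X-D/6-311+G(d,p). What does it give? The climb here is a barrier that comes to 13.6 kcal/mol in electronic energy above the separated molecules at ωB97X-D/6-311+G(d,p)//B3LYP-D3(BJ)/def2-SVP in the gas phase. For the reaction the calculation has a reaction energy of -27.1 kcal/mol in electronic energy between the separate, relaxed molecules of the two sides at ωB97X-D/6-311+G(d,p)//B3LYP-D3(BJ)/def2-SVP in the gas phase. In electronic energy in the gas phase, the change from B3LYP-D3(BJ)/def2-SVP to ωB97X-D/6-311+G(d,p)//B3LYP-D3(BJ)/def2-SVP raises the barrier, counted from the separated molecules, by 5.0 kcal/mol.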